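In `COC(=O)O[CH2:8][C:4](=O)[CH:5]=[N+:1]=[N-:2]>>COC(=O)O[CH2:8][CH:5]=[C:4]=O.[N:1]#[N:2]` one bond has to be made, C8-C5, and two have to be broken, C8-C4 and C5-N1. As drawn, from left to right, this step is a Wolff rearrangement.

What is the starting molecule? It is a diazo ketone, an open chain with no ring. At one end stands a methyl carbonate group, and one of its oxygens is bonded to C8. C8 is a methylene carbon: it bears two hydrogens and is bonded to C4. C4 is the carbonyl carbon of the ketone and carries its oxygen by a double bond. On its other side C4 is joined to C5 by a single bond.

What sits at the far end of the chain? C5 bears one hydrogen and the diazo group. It is drawn with a double bond to N1, and N1 with a double bond to N2. N1 carries a formal positive charge and N2 a formal negative charge.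

What becomes of the nitrogen atoms? C5-N1 breaks, and N1 and N2 end as dinitrogen, a separate molecule with a triple bond between them. One molecule on the left gives two on the right.

What becomes of the carbon chain? The methylene carbon changes its partner: C8-C4 breaks, and C8-C5 is the new bond. The methyl carbonate group has the same bonds on both sides.

What is new in the product? C4-C5 rises to a double bond. C4 now bears two double bonds, one to C5 and one to its oxygen, and the product is a ketene. C5 bears its hydrogen and C8.

Counted from the reactant at its lowest located minimum; in this class one molecule passes through the saddle point; all at B3LYP-D3(BJ)/def2-SVP in the gas phase, the geometries and harmonic frequencies too. Added here is the change in zero-point energy, the energy that a molecule's vibrations keep even at absolute zero. The barrier goes from 45.8 kcal/mol in electronic energy to 42.4 kcal/mol with zero-point energy: by -3.4 kcal/mol. In the 104 reactions counted for this class the median correction is -3.6 kcal/mol, four in five from -3.9 kcal/mol to -3.3 kcal/mol. For a further reaction of the class: its electronic barrier less 3.6 kcal/mol, margin 0.3 kcal/mol: enough in at least four of five counted reactions. What the median correction gives here, 42.2 kcal/mol, misses the computed 42.4 kcal/mol by 0.2 kcal/mol: inside the margin. This step's electronic barrier is better taken from ωB97M-V/def2-TZVP, which on the same geometries gives 37.2 kcal/mol.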